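We begin at the reactant end of the path, with the whole step on the board: `CC[C:8]#[N+:3][O-:1].C/[CH:4]=[CH:9]/C(F)(F)F>>CC[C:8]1=[N:3][O:1][C@H:4](C)[C@H:9]1C(F)(F)F`. On the left we have two separate molecules. In `CC[C:8]#[N+:3][O-:1]` the ethyl group stands on C8, C8 is triply bonded to N3, and N3 holds O1; N3 carries the formal positive charge and O1 the formal negative one. In `C/[CH:4]=[CH:9]/C(F)(F)F` C4 and C9 share a double bond, each keeps one hydrogen, C4 bears a methyl group and C9 bears the trifluoromethyl group, the two groups drawn trans across the double bond.

The step drawn here, read from left to right, is a 1,3-dipolar cycloaddition of a nitrile oxide to an alkene.

On the right we count a ring of five atoms: C8, N3, O1, C4 and C9. Both formal charges are gone. Reading the two sides against each other, we see that two bonds form, C8-C9 and O1-C4. C8-N3 is drawn triple on the left and double on the right, and C9-C4 is drawn double on the left and single on the right. C4 and C9 are drawn as stereocentres on the right, with the ethyl group still on C8.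

We write our conventions in the corner of the board. Here the level is B3LYP-D3(BJ)/def2-SVP in the gas phase, energies are told in electronic energy and a barrier is measured from the complex of the two partners, save where something else is named. The bond orders are of Wiberg's kind, in the IAO basis and the charges are IAO charges. Along the path the bonds change in one stage.

We put a finger on the two pairs that have to join, C8 with C9 and O1 with C4: the point at 1% of the stretch of the path in which the bonds change has an electronic energy at B3LYP-D3(BJ)/def2-SVP in the gas phase of 8.6 kcal/mol above the complex of the two partners, with 2.64 Å for C8-C9 (bond order 0.04), 2.58 Å for O1-C4 (0.06).

Now we mark the transition state on the same stretch. Where does it lie? 37% of the stretch of the path in which the bonds change lies before the transition state. And how far have the bond changes come at that place? Judged by how far the bond changes have come at the transition state, 28% on average (under 40% early, over 60% late), the transition state is early; the per cent of the stretch says where it lies on the way, which is another measure.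

How high does the transition state stand? The calculation gives a barrier of 15.4 kcal/mol above the complex of the two partners, in electronic energy at B3LYP-D3(BJ)/def2-SVP in the gas phase. Beside it we write a barrier of 18.0 kcal/mol above the complex of the two partners, in electronic energy at ωB97M-V/def2-TZVP//B3LYP-D3(BJ)/def2-SVP in the gas phase.

Then we read C8-C9 and O1-C4 once more: the point at 48% of the stretch of the path in which the bonds change has an electronic energy at B3LYP-D3(BJ)/def2-SVP in the gas phase of 13.9 kcal/mol above the complex of the two partners, with 2.12 Å for C8-C9 (bond order 0.44), 2.14 Å for O1-C4 (0.37). The path goes on beyond the point at 48% of that stretch: the energy there is still 50.5 kcal/mol above the minimum at the product end of the path. The path carries a -36.6 kcal/mol reaction energy between the minima at the two ends of the path, in electronic energy at B3LYP-D3(BJ)/def2-SVP in the gas phase. This step's reaction energy is better taken from ωB97M-V/def2-TZVP, which on the same geometries gives -43.7 kcal/mol.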